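`C[c:3]1o[c:5](O)[cH:2][c:1]1C`

Bonds to make and to reorder: C5-C3, C5-C2, C1-C2 and C3-C1, all four in `C[c:3]1o[c:5](O)[cH:2][c:1]1C>>C[C@@:3]12O[C@:5]1(O)[CH:2]=[C:1]2C`. Its class: steps of two public data sets, computed anew, in which bonds between the same elements form, break and change their order in the same pattern.

The reactant, `C[c:1]1[cH:2][c:5](O)o[c:3]1C`, is a furan: a five-membered ring of one oxygen and four carbons. Reading round from the ring oxygen, the carbons are C5, C2, C1 and C3. C5 carries a hydroxyl group, C2 carries the ring's one hydrogen, and C1 and C3 each carry a methyl group. C3 and C5 are the two carbons bonded to the ring oxygen, and they are the ends of the new bond. Written with alternating bonds, the ring has double bonds at C5-C2 and C3-C1 and a single bond at C1-C2.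

One molecule goes to one molecule, with no atom gained or lost, and the hydroxyl hydrogen stays on its oxygen. No bond breaks as drawn: the ring oxygen keeps its bonds to C3 and C5. C5-C3 forms. C5-C2 drops to a single bond, C3-C1 drops to a single bond, and C1-C2 rises to a double bond.

The product, `C[C:1]1=[CH:2][C@@:5]2(O)O[C@@:3]12C`, is bicyclic. The new bond C5-C3 is shared by two new rings: a three-membered epoxide ring with the oxygen, and a four-membered all-carbon ring, a cyclobutene, with its double bond at C1-C2. C3 now bears its methyl group on a saturated carbon, C5 its hydroxyl group, and both are stereocentres as drawn.

Gas phase, electronic energies, barriers from the minimum at the reactant end of the path; the geometries come from B3LYP-D3(BJ)/def2-SVP. -0.9 kcal/mol: by so much this step's barrier moves from M06-2X/def2-TZVP, 89.8 kcal/mol, to ωB97M-V/def2-TZVP, 88.9 kcal/mol. Its class, 59 steps computed alike, has a median of -1.2 kcal/mol for that change, with eight of ten from -2.1 kcal/mol to -0.6 kcal/mol: this step lies inside that span. What to allow for on a next step of this class computed alike: 0.9 kcal/mol around the barrier at M06-2X/def2-TZVP with the class's median added, as in eight of ten or more of these steps. On this step itself 89.8 kcal/mol with the median added gives 88.6 kcal/mol, 0.3 kcal/mol from the 88.9 kcal/mol at ωB97M-V/def2-TZVP: within that allowance; without the median added the miss is 0.9 kcal/mol; this step is one of the 59 steps counted.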